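Which groups sit on the reacting atoms of `C=[C:6](C)[O:2][NH:4]C>>C=[C:6](C)[N@@H+:4](C)[O-:2]`? C6 is an alkene carbon, joined by its double bond to a methylene end and by single bonds to a methyl group and to O2. O2 links C6 to N4, and N4 bears one hydrogen and a methyl group.

Sorted by what happens to the bonds, this step stands with steps that start from one molecule, from two public data sets, recomputed alike, in which likewise a carbon-nitrogen bond forms and a carbon-oxygen bond breaks. Of a structure only the changing bonds, and which of them have an atom in common, decide on membership; 10 non-hydrogen atoms is the largest member's size.

What kind of molecule starts the step? The reactant is a single neutral molecule of six non-hydrogen atoms, an open chain with no ring, and no atom in it has a formal charge. It is a derivative of hydroxylamine with an alkenyl group on the oxygen.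

Which bonds change? Two: C6-O2 breaks and N4-C6 forms, in the same step. The alkenyl carbon C6 passes from O2 to its neighbour N4, a shift across the oxygen-nitrogen bond.

What is new in the product `C=[C:6](C)[N@@H+:4](C)[O-:2]`? N4 now bears C6 as its fourth substituent and a formal positive charge, and it is drawn as a stereocentre. O2, bound to N4 alone, bears a formal negative charge.

How high is the barrier of this shift?

Counted from the minimum at the reactant end of the path: electronic energies, gas phase, geometries from B3LYP-D3(BJ)/def2-SVP throughout.

At M06-2X/def2-TZVP this step's barrier is 52.6 kcal/mol, at ωB97M-V/def2-TZVP 52.5 kcal/mol: a move by -0.1 kcal/mol. Among the 120 steps of its class computed alike the median move is -2.3 kcal/mol; between -3.1 kcal/mol and -0.2 kcal/mol lie eight of ten: this step lies over the upper end of that span. A next step of this class computed alike: its barrier at M06-2X/def2-TZVP plus the class's median, give or take 2.1 kcal/mol, is what to expect at ωB97M-V/def2-TZVP: it held in eight of ten or more of these steps. If nothing is added, this step's barrier at M06-2X/def2-TZVP is 0.1 kcal/mol off the one at ωB97M-V/def2-TZVP; adding the median gives 50.3 kcal/mol and leaves 2.2 kcal/mol: outside the allowance; for this one step adding the median widens the miss. This step belongs to the 120 steps counted.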